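`[Pd:2](<-[C:1]1N(C)C(C)=C(C)N1C)([C@H:6]([CH2:4]c1ccc(-c2oc(C(=O)n3cncn3)cc2)cc1)C(OC)=O)[Br:5]`

The ester on C6, the benzene ring on C4 and the furan beyond it with its triazole-bearing carbonyl all come through this step untouched.

Here is the step: `[Pd:2](<-[C:1]1N(C)C(C)=C(C)N1C)([C@H:6]([CH2:4]c1ccc(-c2oc(C(=O)n3cncn3)cc2)cc1)C(OC)=O)[Br:5]>>[PdH:2]<-1(<-[CH:6](C(OC)=O)=[CH:4]1c1ccc(cc1)-c1ccc(o1)C(n1ncnc1)=O)(<-[C:1]1N(C(=C(C)N1C)C)C)[Br:5]`

The step is the loss of a beta hydrogen from a palladium alkyl to the metal.

As drawn, Pd2-H4 forms, and C4-H4 breaks; C4 joins Pd2 as part of the bound alkene. All the numbers below come from a single source. OrbMol v2 (a neural network potential) supplied both energies and geometries.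

Now for what sits on the metal. At the start Pd2 bears a tetramethyl imidazolylidene carbene and bromide. It is not drawn, but at the start H4 and C4 are already held by Pd2, an agostic contact. At the end the two groups on the bound alkene stand on opposite sides of the double bond. At the start C6 stands across Pd2 from C1, at the end the former H4 from Br5; rearranged forms were left out.

The forecaster saw a note on the starting form, the drawing and the kind of step, and no number. It reasoned that the start was already primed, with C4-H4 leaning into the open site on Pd2, so the cost of opening a vacant site had been paid and the barrier had to be small. The strong carbene donor opposite C6 seemed likely to loosen Pd2-C6 and ease the shift towards a side-on alkene, while the weak donor bromide opposite the hydrogen suited the incoming hydride. The ester made C6 an enolate-like donor that was costly to give up, yet the new electron-poor alkene, conjugated with the ester and the aryl-furan arm, could take electrons back from the metal. It judged that these effects almost cancelled, leaving the hydride-alkene complex slightly uphill of the agostic alkyl with a tiny way back. An uphill step pointed to a late, product-like saddle point, with Pd2-H4 almost a full bond and C4-H4 well stretched.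

Now the path itself, bond by bond. C4-H4 is 1.23 Å in the first minimum and 1.66 Å at the saddle, and Pd2-H4 is 1.56 Å at the transition state and 1.53 Å in the second minimum. The guess for Pd2-H4 in the transition state, 1.60 Å, turned out 0.04 Å too long, and for C4-H4 in the transition state the guess stood at 1.45 Å, 0.21 Å too short. Pd2-C4 passes from 2.27 Å in the first minimum to 2.23 Å in the transition structure. C6-C4 is 1.48 Å in the first minimum, 1.41 Å at the transition state and 1.37 Å in the second minimum. Pd2-C6 stands at 2.12 Å at the saddle, against 2.04 Å in the first minimum and 2.24 Å in the second minimum. In the first minimum Pd2-C1 is 2.06 Å, at the saddle point 2.03 Å, in the second minimum 2.00 Å, and in the first minimum Pd2-Br5 is 2.44 Å, at the saddle point 2.49 Å, in the second minimum 2.55 Å.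

Method note before the energies. OrbMol v2 imitates ωB97M-V/def2-TZVPD; a small network trained at this level on like steps corrected the electronic energies.

Energies next, all on one footing. The scale is gas-phase electronic energy, from the starting form.

The path passes over a saddle point 1.6 kcal/mol above the start.

The path began from a single starting conformer.

The step ends 3.1 kcal/mol below its start. The guess of 4.5 kcal/mol for the barrier lay 2.9 kcal/mol too high, and the guess of 2.0 kcal/mol for end minus start proved 5.1 kcal/mol too high. In one direction, forward or back, the barrier lies near the method's error. Electronic energies include no zero-point energy, while a hydrogen moves in this step.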